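What happens to the bonds in `C[N:7]=[N+:6]=[N-:9].COC(OC)[C:2]#[CH:5]>>COC(OC)[c:2]1[n:9][n:6][n:7](C)[cH:5]1`, and how high is the barrier?

Start with the groups on the reacting atoms. Partner A is `C[N:7]=[N+:6]=[N-:9]`, which bears N6, N7 and N9, and partner B is `[CH:5]#[C:2]C(OC)OC`, which bears C2 and C5. A methyl group sits on N7, while N9, at the other end of the nitrogen chain, bears no group at all. C2 carries a carbon with two methoxy groups, and C5 carries only a hydrogen.

As drawn, from left to right, this step is a 1,3-dipolar cycloaddition of an azide to an alkyne.

Two new bonds form, N7-C5 and N9-C2. The ring drawn in the product has five atoms: N7, N6, N9, C2 and C5.

What could one say from the drawing alone? One would expect neither the methyl group nor the two oxygens to polarise the partners strongly. The forecaster reasoned that the barrier would come from bending, because partner A would have to give up its straight chain and partner B would have to bend at both C2 and C5. The forecaster mistakenly pictured N9 as the more nucleophilic end of partner A; in an azide that end is the substituted nitrogen, here N7. It reasoned that C2 would be slightly poorer in electrons because of the two oxygens. The forecaster expected N9-C2 to be shorter than N7-C5 at the transition state, and it expected N9-C2 to be further along.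

Now look at the transition state itself. The optimised structure has N7-C5 at 2.18 Å and N9-C2 at 2.19 Å at the transition state. The forecast of 2.24 Å for N7-C5 was 0.06 Å too long, which counts as a hit. The forecast of 2.14 Å for N9-C2 was 0.05 Å too short, which counts as a hit.

To judge progress we need a common measure: bond orders are Wiberg bond orders in the IAO basis and charges are IAO charges, at B3LYP-D3(BJ)/def2-SVP. On the balance between the two forming bonds, the blind forecast that N9-C2 would be further along than N7-C5 at the transition state does not hold: at the transition state, N7-C5 and N9-C2 are about equally far along. The bond order of N7-C5 at the transition state, 0.28, and that of N9-C2, 0.28, are about the same.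

What about the bonds within the two partners? At this point the structure has an N7-N6 bond order of 1.46 at the transition state, an N6-N9 bond order of 2.13 and a C5-C2 bond order of 2.56.

How much of the journey has each forming bond covered? N7-C5 has covered 22% of the way to its product bond order, and N9-C2 has covered 21% of the way to its product bond order. This is an early transition state.

Does the path pause anywhere on the way? The path runs in one stage, and along the path N7-C5 and N9-C2 change together. The saddle point has a synchronicity of 0.97 at the transition state and a single imaginary frequency of 407i cm-1. In that motion, N7-C5 makes up 41% of the stretching of the two forming bonds in the imaginary mode, and N9-C2 makes up 59% of the stretching of the two forming bonds in the imaginary mode.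

Which pair of frontier orbitals lies closer in energy? The gap from the HOMO of partner A to the LUMO of partner B at B3LYP-D3(BJ)/def2-SVP, 7.7 eV, is larger than the gap from the HOMO of partner B to the LUMO of partner A at B3LYP-D3(BJ)/def2-SVP, 6.7 eV.

That leaves the height of the climb. For the energies, the setting, unless another is named: free energy (harmonic, 1 atm), ωB97X-D/def2-TZVP//B3LYP-D3(BJ)/def2-SVP, the gas phase, with a barrier measured from the complex of the two partners. The calculation gives a barrier of 27.4 kcal/mol above the complex of the two partners, in free energy (harmonic, 1 atm) at ωB97X-D/def2-TZVP//B3LYP-D3(BJ)/def2-SVP in the gas phase. The blind forecast of 30.0 kcal/mol for the barrier in free energy (harmonic, 1 atm) above the complex of the two partners at ωB97X-D/def2-TZVP//B3LYP-D3(BJ)/def2-SVP in the gas phase was 2.6 kcal/mol too high.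

Where does the step end? It ends with a reaction energy that comes to -65.6 kcal/mol between the minima at the two ends of the path, in free energy (harmonic, 1 atm) at ωB97X-D/def2-TZVP//B3LYP-D3(BJ)/def2-SVP in the gas phase.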